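Two bonds change in `C1(=O)CN2[C@H](C(=O)N1)[C@H](C(=O)N)[N:4](CC(OC)=O)CC2.[CH3:5][Br:2]>>COC(=O)C[N@+:4]1([CH3:5])CCN2CC(=O)NC(=O)[C@@H]2[C@@H]1C(N)=O.[Br-:2]`: N4-C5 forms and C5-Br2 breaks. In the substrate N4 is a ring nitrogen carrying three carbon substituents, one of them the side chain with the ester group. In the product N4 carries four, the new one being the methyl group C5, and it bears a formal positive charge, while bromine appears as bromide. The ester group and the amide group on the ring carbon next to N4 are drawn unchanged on both sides. What happens here is a halide displacement at carbon by a tertiary amine.

As a synthetic chemist, I want one figure for my notebook, and that raises three questions. How high is the saddle point between the two sides? Does that figure change with the kind of energy quoted? And does it change with the place where the count begins?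

Before any figure, counting starts at the separated molecules, in gas-phase electronic energy, save where noted. Both geometries and energies were obtained with the neural network potential OrbMol v2.

For the step as drawn, the calculation arrives at a barrier that comes to 27.6 kcal/mol above the separated molecules, in electronic energy. The path began from a single starting conformer.

Next comes the kind of energy, and here the step goes straight from bare electronic energy to free energy. The treatment of low modes after Grimme gives each vibration an entropy between that of a harmonic oscillator and that of a free rotor, the softer the vibration the closer to the rotor, while zero-point energy and enthalpy stay harmonic. The barrier from the isolated molecules grows by 13.5 kcal/mol as free energy (298 K and 1 atm, Grimme's treatment of low modes) is used instead of electronic energy. The free-energy figure for the step is a barrier that comes to 41.1 kcal/mol above the separate molecules, in free energy.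

Now the zero of the count. Two partners offer two places to begin, apart or held side by side, and each gives its own figure for one and the same saddle point. Counting from the partners' complex instead of the separated molecules adds 7.9 kcal/mol to the electronic barrier. On the second count the step shows a barrier that comes to 35.5 kcal/mol above the complex of both partners, in electronic energy. Its free-energy counterpart is a barrier that comes to 37.5 kcal/mol above the two partners' complex, in free energy. The potential imitates ωB97M-V in def2-TZVPD.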